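Which bonds have to be made and broken between the named atoms in the step `[BH3-:6][NH3+:1].C[C:7](c1cc(F)cc(F)c1)=[O:4]>>[BH2:6][NH2:1].C[C@@H:7](c1cc(F)cc(F)c1)[OH:4]`, and what sits at those atoms? As drawn, from left to right, this step is a transfer of two hydrogens from an amine borane to a carbonyl group. The bonds to be made are H1-O4 and H6-C7, and the bonds to be broken are H1-N1 and B6-H6. H1 passes from N1 to O4, and H6 passes from B6 to C7. In the amine borane, B6 carries three hydrogens and a formal negative charge, and N1 carries three hydrogens and a formal positive charge. The carbonyl partner is a ketone: C7 bears a methyl group and a phenyl ring with two fluorine atoms, both meta to the ring carbon bonded to C7. C7-O4 drops to a single bond, and O4 becomes the hydroxyl oxygen of an alcohol. C7 then carries four different groups, namely the former H6, the hydroxyl group, the methyl group and the ring, and it is drawn with one configuration. The boron-nitrogen product has two hydrogens on B6 and two on N1, and it is drawn with no formal charge on either atom. A barrier is counted from the separated molecules; one level serves throughout, B3LYP-D3(BJ)/def2-SVP, and the energies are electronic; a solvent model enters by single points alone, on the geometries optimised in the gas phase. This step's barrier is 2.1 kcal/mol in the gas phase and 11.8 kcal/mol in a conductor-like polarizable continuum model of acetonitrile, a shift of +9.7 kcal/mol with the change of medium. Among the steps counted for the class, 62 in all, eight of ten shifts lie from +8.3 kcal/mol to +10.7 kcal/mol, around a median of +9.6 kcal/mol; this step, itself counted, lies within that span. With a further step of the class in view, the class's rule gives that step's barrier in the conductor-like model of acetonitrile as the one in the gas phase plus 9.6 kcal/mol; the margin on that is 1.3 kcal/mol, the span's greatest distance from the median; the margin tells how well the one medium's barrier can stand in for the other's, nothing on the continuum model's accuracy. For the step at hand, 2.1 kcal/mol plus 9.6 kcal/mol gives 11.7 kcal/mol, while the conductor-like model of acetonitrile gives 11.8 kcal/mol, a distance of 0.1 kcal/mol, inside the margin; the barrier in the gas phase, left as it is, lies 9.7 kcal/mol from the value computed in the conductor-like model of acetonitrile.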